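Notes to self. In `CN(C)C(=O)[C@@:5]1(C(F)(F)F)[CH2:6][C:8](=O)[O:1]1>>CN(C)C(=O)[C:5](C(F)(F)F)=[CH2:6].O=[C:8]=[O:1]`, the bonds to account for are these: C6-C8 breaks, C5-O1 breaks, C6-C5 rises to a double bond, and O1-C8 rises to a double bond.

The step drawn here, read from left to right, is a loss of carbon dioxide from a beta-lactone ([2+2] cycloreversion to an alkene).

Start with the reactant, `CN(C)C(=O)[C@@:5]1(C(F)(F)F)[CH2:6][C:8](=O)[O:1]1`. Its ring has four atoms, and going round it they are C5, C6, C8 and O1. C8 is the carbonyl carbon of the ring: it holds a doubly bonded oxygen outside the ring and has single bonds to O1 and C6. O1 is the ring oxygen, linking C8 to C5, and it carries nothing else. C6 is a methylene, with two hydrogens beyond its two ring bonds.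

C5 is the substituted ring carbon. Beyond its ring bonds to C6 and O1, it carries a trifluoromethyl group and a dimethylamide group. Both are joined to C5 through carbon: the trifluoromethyl carbon with its three fluorines, and the amide carbonyl carbon, whose nitrogen bears two methyl groups. C5 has no hydrogen, and as drawn it is a stereocentre.

Now the products. C6-C8 and C5-O1 are opposite edges of the ring, and when both break, the other two edges are what remain. C6-C5 rises to a double bond and becomes the alkene of `[CH2:6]=[C:5](C(=O)N(C)C)C(F)(F)F`. C6 is its methylene end, and C5 holds both the trifluoromethyl and the dimethylamide groups. The two ends of that alkene differ: C6 has two hydrogens, C5 has none. C5 has three neighbours in the product and is no longer a stereocentre.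

O1-C8 rises to a double bond. With the carbonyl oxygen already on C8, that gives `O=C=O`. The two groups on C5 come through intact, and none of their internal bonds appears among those that change. No bond is drawn between atoms that were apart in the reactant, so the step consists of ring bonds breaking and two remaining ring edges gaining bond order. Every atom of the reactant ends up in one of the two products.

At B3LYP-D3(BJ)/def2-SVP in the gas phase: electronic energies, counted from the minimum at the reactant end of the path; a bond's progress is the share made of its change in Wiberg bond order between the path's two ends.

43.1 kcal/mol up to the saddle point, -13.0 kcal/mol from end to end of the path.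

The saddle point in numbers: C6-C8 1.75 Å (bond order 0.58) and C5-O1 2.24 Å (bond order 0.16).

The 142 steps of its class, computed alike, have a median of 59% for how far the two breaking bonds have come at the saddle point, and eight of ten lie between 57% and 60%; here it is 61% on the mean: this step lies at the upper edge of that span, within a point of its end.

Up to a reaction energy of -14.7 kcal/mol, their median, these steps make up the more downhill half, with saddle points at a median of 59%; the other half at 59%: within a point of each other: in this class the two halves do not part; this step is of the less downhill half.

Three classes computed alike, in the order of their median reaction energies, each with that median and with the median of how far the bonds have come at its saddle points: 405 steps of the kind a 1,3-dipolar cycloaddition of a sulfine (a thiocarbonyl oxide) to an alkyne: -57.5 kcal/mol, 30%; this step's own class, 142 steps: -14.7 kcal/mol, 59%; 409 steps of the kind a retro-hetero-Diels-Alder loss of carbon dioxide from a 3,6-dihydro-2-pyranone to a diene: -0.4 kcal/mol, 53%.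

In 0 of every 100 steps of this step's class the bond that stands in C6-C8's place is further along at the saddle point than the one in C5-O1's, in 98 the other way round; in 2 the two are level or no call can be made; in this step C5-O1 is the further along.

Within 2 points of the median of this step's class: there lie eight of ten or more of its steps, and so much a next step of the class has to allow for. B3LYP-D3(BJ)/def2-SVP puts this step's barrier too low: on the same geometries ωB97M-V/def2-TZVP gives 51.1 kcal/mol. At ωB97M-V/def2-TZVP the median reaction energy for the 1,3-dipolar cycloaddition of a sulfine to an alkyne would be about -50 kcal/mol in place of -57.5 kcal/mol.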